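`COc1ccccc1[C:5]1=[C:9](C(F)(F)F)[CH2:4][N:3]=[N:6][CH2:1]1`

The bonds that have to break are C4-N3 and C1-N6, and both stand in the reaction as drawn: `COc1ccccc1[C:5]1=[C:9](C(F)(F)F)[CH2:4][N:3]=[N:6][CH2:1]1>>COc1ccccc1[C:5]([C:9](C(F)(F)F)=[CH2:4])=[CH2:1].[N:3]#[N:6]`. As drawn, from left to right, this step is a retro-Diels-Alder loss of dinitrogen from a 3,6-dihydropyridazine to a diene. The reactant is a six-membered ring of four carbons and two adjacent nitrogens. Within that ring, C1 and C4 are methylene carbons; C1 is bonded to N6 and C5, and C4 is bonded to N3 and C9. The ring holds two double bonds, one between N3 and N6 and one between C5 and C9. C5 carries a phenyl ring with a methoxy group in the ortho position, and C9 carries a trifluoromethyl group. The product side holds two separate molecules. One is dinitrogen, `[N:3]#[N:6]`, made of N3 and N6 alone. The other is the open-chain diene `[CH2:1]=[C:5]([C:9](=[CH2:4])C(F)(F)F)c1ccccc1OC`, whose four-carbon chain runs C1, C5, C9, C4. With C4-N3 and C1-N6 gone, no pair of labelled atoms gains a bond that it lacked in the reactant. The existing links change order instead: C4-C9 rises to a double bond, C5-C1 rises to a double bond, and C9-C5 drops to a single bond. N6-N3 rises from a double bond to a triple bond. C1 and C4 are the two methylene ends of the diene, and each has lost its nitrogen partner. The geometries come from B3LYP-D3(BJ)/def2-SVP and stay the same at both levels; by reaction energy is meant the difference between the separate, relaxed molecules of the two sides; the comparison is of electronic energies in the gas phase. From B3LYP/def2-SVP to B3LYP-D3(BJ)/def2-SVP this step's reaction energy goes from -31.8 kcal/mol to -28.1 kcal/mol: the reaction energy shifts by +3.7 kcal/mol. Within the class, over 345 counted steps, the median shift is +3.9 kcal/mol, with eight of ten between +3.3 kcal/mol and +5.6 kcal/mol; this step is among those counted and lies inside that span. For a further step of this class, its reaction energy at B3LYP/def2-SVP plus 3.9 kcal/mol stands for the one at B3LYP-D3(BJ)/def2-SVP, give or take 1.7 kcal/mol (how far that span reaches from its median); that margin is on the change of level alone. This step by the rule: -31.8 kcal/mol plus 3.9 kcal/mol comes to -27.9 kcal/mol; at B3LYP-D3(BJ)/def2-SVP the calculation gives -28.1 kcal/mol; the two values lie 0.2 kcal/mol apart, inside the margin. With the geometries unchanged, a better level, ωB97M-V/def2-TZVP, gives this step a reaction energy of -34.6 kcal/mol.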